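`CC(C)(C)Oc1cc[c:4](-[c:1]2[n:2][o:8][c:3](=O)[o:7]2)o1`

Start with what you can read off the drawing. You have a five-membered dioxazolone ring joined to a furan. In the ring, C1 is bonded to N2 and O7, N2 is bonded to O8, and O8 is bonded to C3, the carbonyl carbon, which is bonded to O7 as well. Outside the ring, C1 carries C4, the furan carbon next to the furan oxygen. A tert-butoxy group sits on the other carbon beside that oxygen.

The step runs `CC(C)(C)Oc1cc[c:4](-[c:1]2[n:2][o:8][c:3](=O)[o:7]2)o1>>CC(C)(C)Oc1cc[c:4]([N:2]=[C:1]=[O:7])o1.O=[C:3]=[O:8]`. The step drawn here, read from left to right, is a loss of carbon dioxide from a dioxazolone to an isocyanate (the Lossen type).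

Which bonds change? C4-N2 forms, while C4-C1, N2-O8 and C3-O7 break. C3 leaves with O8 as carbon dioxide, and C1 stays with N2 and O7 in the isocyanate.

What would you guess for the climb? The forecaster reasoned that the weak nitrogen-oxygen bond and the very stable carbon dioxide should make the fragment easy to lose. It reasoned that the furan carbon should migrate readily since the furan oxygen and the tert-butoxy donor would stabilise positive charge there. The forecaster still expected a cost because three bonds would have to loosen together. The forecaster also reasoned that trading the ring for carbon dioxide and a conjugated isocyanate should make the step strongly downhill.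

Now fix how we count: barriers are counted from the reactant at its lowest located minimum; unless something else is named they are given in electronic energy, in the gas phase, at ωB97M-V/def2-TZVP//B3LYP-D3(BJ)/def2-SVP. How high is the saddle point, then? The calculation gives a barrier in electronic energy above the reactant at its lowest located minimum at ωB97M-V/def2-TZVP//B3LYP-D3(BJ)/def2-SVP in the gas phase that comes to 42.1 kcal/mol. The blind forecast of 28.0 kcal/mol for the barrier in electronic energy above the reactant at its lowest located minimum at ωB97M-V/def2-TZVP//B3LYP-D3(BJ)/def2-SVP in the gas phase was 14.1 kcal/mol too low.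

What happens if you keep the geometries and change the level? The barrier in electronic energy above the reactant at its lowest located minimum in the gas phase, always with the saddle point and the minima on both sides as optimised at B3LYP-D3(BJ)/def2-SVP, comes to 37.8 kcal/mol at B3LYP-D3(BJ)/def2-SVP, 36.0 kcal/mol at B3LYP-D3(BJ)/6-31G(d), 46.3 kcal/mol at M06-2X/def2-TZVP, 44.1 kcal/mol at PBE0-D3(BJ)/def2-SVP and 42.1 kcal/mol at ωB97M-V/def2-TZVP. Now hold each against the level that made the geometries. Going from B3LYP-D3(BJ)/def2-SVP to B3LYP-D3(BJ)/6-31G(d)//B3LYP-D3(BJ)/def2-SVP, in electronic energy in the gas phase, lowers the barrier, counted from the reactant at its lowest located minimum, by 1.8 kcal/mol. Next, going from B3LYP-D3(BJ)/def2-SVP to M06-2X/def2-TZVP//B3LYP-D3(BJ)/def2-SVP, in electronic energy in the gas phase, raises the barrier, counted from the reactant at its lowest located minimum, by 8.5 kcal/mol. Finally, going from B3LYP-D3(BJ)/def2-SVP to PBE0-D3(BJ)/def2-SVP//B3LYP-D3(BJ)/def2-SVP, in electronic energy in the gas phase, raises the barrier, counted from the reactant at its lowest located minimum, by 6.3 kcal/mol.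

Where does the step lead? The path ends on a reaction energy in electronic energy between the minima at the two ends of the path at ωB97M-V/def2-TZVP//B3LYP-D3(BJ)/def2-SVP in the gas phase that comes to -42.2 kcal/mol. It also carries a reaction energy in electronic energy between the minima at the two ends of the path at B3LYP-D3(BJ)/def2-SVP in the gas phase that comes to -46.2 kcal/mol. The calculation adds a reaction energy in electronic energy between the separate, relaxed molecules of the two sides at ωB97M-V/def2-TZVP//B3LYP-D3(BJ)/def2-SVP in the gas phase that comes to -38.2 kcal/mol. The blind forecast of -56.0 kcal/mol for the reaction energy in electronic energy between the separate, relaxed molecules of the two sides at ωB97M-V/def2-TZVP//B3LYP-D3(BJ)/def2-SVP in the gas phase was 17.8 kcal/mol too low.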